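In `c1coc([C:10]#[N+:3][CH-:6][C:9]2=[C:1]([CH3:4])CCC2)c1>>c1coc(/[CH:10]=[N:3]/[CH:6]=[C:9]2/CCC[C:1]2=[CH2:4])c1` I have to make H4-C10 and break H4-C4. The step drawn here, read from left to right, is a [1,6] shift of hydrogen from a methyl group, cis to the dipole on the far carbon of the vinyl group, to the nitrile carbon of a C-vinyl nitrile ylide, giving a 2-azatriene.

Now I read the drawing atom by atom. H4 is bonded to C4, the methyl carbon on C1. C1 and C9 share a double bond inside a five-membered ring. C9 carries C6, and C6 is bonded to N3. N3 bears the formal plus charge and C6 the formal minus charge. C10 is bonded to N3 and carries a furan ring. So the chain from C4 to C10 runs through C1, C9, C6 and N3.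

Then I write the product under it. C4-C1 rises to a double bond. C9-C6 rises to a double bond. C1-C9 drops to a single bond, and N3-C10 drops from a triple to a double bond. C6 and N3 carry no formal charge in the product.

That leaves me with open questions. How long are the two bonds to H4 at the saddle point? How far has each one come? What happens along the chain? How high is the climb, and where does the step end?

I take the lengths now. The reactant has H4-C4 measuring 1.10 Å at the reactant end of the path. The saddle point shows 1.40 Å for H4-C10 and 1.32 Å for H4-C4 at the transition state. The other end of the path has H4-C10 measuring 1.11 Å at the product end of the path.

How far has each bond come? Bond orders are Wiberg bond orders in the IAO basis and charges are IAO charges, at B3LYP-D3(BJ)/def2-SVP. I find an H4-C10 bond order of 0.41 at the transition state and an H4-C4 bond order of 0.51. H4-C10 has made 45% of its change in bond order, and H4-C4 has made 47% of its change in bond order. At the transition state, H4-C4 and H4-C10 are about equally far along. The two forming and breaking bonds have made 46% of their change in bond order on average at the transition state. The transition state is central.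

I turn to the chain. The same structure has a C4-C1 bond order of 1.26 at the transition state and a C1-C9 bond order of 1.49. I also see a C9-C6 bond order of 1.28 and a C6-N3 bond order of 1.45. Along the path the bonds change in one stage.

What charge does H4 carry on its way across? I note a charge of 0.13 e on H4 at the reactant end of the path and then a charge of 0.14 e on H4 at the transition state. And the carbon that receives it? C10 has a charge of -0.07 e on C10 at the reactant end of the path and then a charge of -0.01 e on C10 at the transition state.

Now the climb. Unless the sentence names something else, read every energy as free energy (harmonic, 1 M) at ωB97M-V/def2-TZVP on geometries from B3LYP-D3(BJ)/def2-SVP in the gas phase and every barrier as measured from the minimum at the reactant end of the path. The calculation gives a barrier that comes to 15.7 kcal/mol above the minimum at the reactant end of the path, in free energy (harmonic, 1 M) at ωB97M-V/def2-TZVP//B3LYP-D3(BJ)/def2-SVP in the gas phase. The step ends with a reaction energy of -20.2 kcal/mol between the minima at the two ends of the path, in free energy (harmonic, 1 M) at ωB97M-V/def2-TZVP//B3LYP-D3(BJ)/def2-SVP in the gas phase.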